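`C=C(N)N[C:9](=C)[C:5](=O)[CH3:4]`

Which bonds among C4, C5, C9 and H4 have to be made and broken in `C=C(N)N[C:9](=C)[C:5](=O)[CH3:4]>>O=[C:5]=[CH2:4].C=C(N)N[CH:9]=C`? The steps of one class all share one pattern of changing bonds between the same elements; in this step a carbon-hydrogen bond forms, a carbon-carbon bond breaks, a carbon-hydrogen bond breaks and a carbon-carbon single bond becomes a double bond; the members are steps that start from one molecule, taken from two public data sets and computed anew. For the class it counts which bonds change and which of them share an atom, nothing else in the molecule; no member has more than 10 non-hydrogen atoms.

What does the starting molecule carry at these atoms? The reactant `C=C(N)N[C:9](=C)[C:5]([CH3:4])=O` is an open chain with no ring. C9 bears three groups: a methylene end joined by a double bond, a nitrogen that carries one hydrogen, and an acetyl group. C5 is the carbonyl carbon of that acetyl group, with a double bond to oxygen, and C4 is its methyl carbon, carrying H4 and two further hydrogens. Beyond the nitrogen stands a second alkene carbon, with an amino group and a methylene end of its own.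

What happens to the four reacting atoms? C4-H4 breaks and C9-H4 forms, which carries H4 over to C9. C5-C9 breaks, and C4-C5 rises to a double bond. At the saddle point, C4, C5, C9 and H4 form a ring of four atoms.

What comes apart? The step gives two molecules. In `[CH2:4]=[C:5]=O`, C5 now bears double bonds to C4 and to oxygen. In `C=[CH:9]NC(=C)N`, C9 now bears the former H4 where the acetyl group stood.

On geometries from B3LYP-D3(BJ)/def2-SVP throughout: electronic energies in the gas phase, with barriers from the minimum at the reactant end of the path. +3.1 kcal/mol: by so much this step's barrier moves from B3LYP-D3(BJ)/def2-SVP, 83.8 kcal/mol, to ωB97M-V/def2-TZVP, 86.9 kcal/mol. The 309 steps of its class computed alike show +2.7 kcal/mol in the median for that change, eight of ten between +0.1 kcal/mol and +5.4 kcal/mol: this step lies inside that span. For a next step computed alike expect the barrier at ωB97M-V/def2-TZVP within 2.7 kcal/mol of its barrier at B3LYP-D3(BJ)/def2-SVP plus the class's median: in the class itself that held for eight of ten or more of the steps. Taken as it is, this step's barrier at B3LYP-D3(BJ)/def2-SVP misses the one at ωB97M-V/def2-TZVP by 3.1 kcal/mol; adding the median gives 86.5 kcal/mol and leaves 0.4 kcal/mol: within the allowance. This step is one of the 309 steps counted.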